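The forecaster had the drawn structures of `C=CCOc1ccc(C2CC2)cc1` and `C=CC[C@@H]1C=C(C2CC2)C=CC1=O`, the list of bonds that change, the level and the medium. It had no geometry of a saddle point, no energy and no bond order.

What do the structures say by themselves? The labelled reaction is `C1CC1[c:6]1[cH:12][cH:11][c:5]([O:2][CH2:13][CH:10]=[CH2:8])[cH:7][cH:3]1>>C1CC1[C:6]1=[CH:12][C@@H:11]([CH2:8][CH:10]=[CH2:13])[C:5](=[O:2])[CH:7]=[CH:3]1`. An allyl group hangs on the ether oxygen O2, which sits on ring carbon C5. The neighbouring ring carbon C11 carries a hydrogen, and a cyclopropyl group stands on C6, opposite C5 in the ring. In the product O2-C13 is broken and C11-C8 is a new bond. C5-O2 rises to a double bond, C13-C10 rises to a double bond, and C10-C8 drops to a single bond. C11 is tetrahedral in the product. The atoms O2, C13, C10, C8, C11 and C5 make up the ring of six at the transition state, and its shape is a chair.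

How high did the barrier look from there? The forecaster reasoned that the cost would come chiefly from giving up the benzene ring's cyclic conjugation, and that the new carbonyl group would pay back only part of it. It thought the cyclopropyl group would help only slightly. The forecaster judged that the product should lie above the ether, and that arranging the allyl chain over the ring would add an entropic cost. From these points it guessed its barrier.

What look did it give the transition state? The forecaster argued that the two ends of the allyl group carry no heteroatom substituent, so that the two bond changes should run fairly evenly. It expected the breaking carbon-oxygen bond to be somewhat further on than the forming carbon-carbon bond. The forming bond should therefore be the longer of the two at the saddle point. The forecaster pictured a central geometry.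

Where do the two bonds stand in the optimised saddle point? The forming bond ends with C11-C8 at 1.56 Å at the product end of the path. On the way there the calculation finds C11-C8 at 2.21 Å at the transition state. On this distance, the forecast of 2.25 Å for C11-C8 came out 0.04 Å too long, which counts as a hit.

The breaking bond begins with O2-C13 at 1.42 Å at the reactant end of the path. At the top of the path the geometry has O2-C13 at 2.14 Å at the transition state. The forecast of 1.97 Å for O2-C13 came out 0.17 Å too short.

How far along is the saddle point? A word on terms comes before the answer: by bond order is meant the Wiberg bond order in the IAO basis, by charge the IAO charge, at B3LYP-D3(BJ)/def2-SVP. Bond by bond, C11-C8 has covered 38% of the way to its product bond order at the transition state, while O2-C13 has covered 70% of the way to its product bond order. The breaking bond is ahead, as forecast, but by this measure the two changes run less evenly than the forecaster expected. Over the pair, on average the two forming and breaking bonds stand at 54% of their change in bond order. As to the position on the path, the blind forecast that the transition state would be central holds: the saddle point is central.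

What remains is the height. For the energies, what follows is free energy (low modes after Grimme, 1 M) at ωB97M-V/def2-TZVP on geometries from B3LYP-D3(BJ)/def2-SVP in the gas phase wherever nothing else is named, with each barrier counted from the minimum at the reactant end of the path. The product side comes with a reaction energy in free energy (low modes after Grimme, 1 M) between the minima at the two ends of the path at ωB97M-V/def2-TZVP//B3LYP-D3(BJ)/def2-SVP in the gas phase that comes to 9.1 kcal/mol. For the climb from the ether, the computed result is a barrier in free energy (low modes after Grimme, 1 M) above the minimum at the reactant end of the path at ωB97M-V/def2-TZVP//B3LYP-D3(BJ)/def2-SVP in the gas phase that comes to 38.7 kcal/mol. Set against that value, the blind forecast of 31.0 kcal/mol for the barrier in free energy (low modes after Grimme, 1 M) above the minimum at the reactant end of the path at ωB97M-V/def2-TZVP//B3LYP-D3(BJ)/def2-SVP in the gas phase came out 7.7 kcal/mol too low.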